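What is on the page? The reaction as drawn is `O=C(C[OH:8])N1CCC[C@H](O)C1.CN(C)c1cc[n+:2]([C:6](C)=O)cc1.CC(C)C(=O)[O-:3]>>C[C:6](=O)[O:8]CC(=O)N1CCC[C@H](O)C1.CC(C)C(=O)[OH:3].CN(C)c1cc[n:2]cc1`. On the left stands the substrate, whose hydroxyl group O8-H8 sits on a methylene next to an amide carbonyl; a second hydroxyl sits on its six-membered ring. Beside it stand the acetyl dimethylaminopyridinium, with a formal positive charge on N2 and the acetyl carbon C6 bonded to that nitrogen, and the isobutyrate, with a formal negative charge on O3. On the right C6 is bonded to O8, the former H8 is bonded to O3, and N2 is neutral. So O8-C6 and H8-O3 form, while C6-N2 and O8-H8 break.

The drawing shows an acyl transfer from an acyl pyridinium ion to an alcohol, with a carboxylate taking the proton.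

What has to be known about this step? How high its barrier is, and where H8 sits between O8 and O3 at the saddle point.

The forecaster was given the structures, the changing bonds, the method and what was asked, and no number. The forecaster pictured the reactants as an ion pair tightly bound by electrostatic attraction. It reasoned that this attraction must be partly paid back at the transition state. It thought that charge would be lost only late because the carboxylate should stay close to the cationic fragment. The forecaster judged the acetyl pyridinium a very strong acylating agent. It expected a strongly downhill step, since an ion pair would collapse to three neutral molecules. The forecaster concluded with a figure for the barrier.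

The forecaster reasoned that a bare alkoxide was a much stronger base than a carboxylate. The proton would stay on O8 if no carbon-oxygen bond had formed. The forecaster expected O8 to become oxonium-like as it bonded to the electrophilic C6, with a very acidic proton. It concluded that the transfer should be well advanced and nearly symmetric, leaning slightly towards the carboxylate. The forecaster guessed one length for H8-O3 and one for O8-H8 from this picture.

What stands behind the numbers? The zero is the minimum on the reactant side, in gas-phase electronic energy; at the reactant end the molecules lie together as a single complex. The energies and structures are those of OrbMol v2, which is a neural network potential. The potential aims to copy ωB97M-V with def2-TZVPD. A small network taught on like steps at the potential's target DFT level corrected each electronic energy.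

How large is the barrier, then? This step shows a barrier of 11.5 kcal/mol. The blind forecast of 9.0 kcal/mol for the barrier proved 2.5 kcal/mol too low. The barrier counts from a single arrangement and conformer of the partners, and a lower one is not ruled out.

What about the heavy atoms? The reactant has C6-N2 at 1.45 Å at the path's start, and the saddle point has C6-N2 at 1.53 Å at the saddle, beside O8-C6 measuring 1.91 Å in the transition state. The product has O8-C6 measuring 1.36 Å at the path's product end. How far have these bonds changed? GFN2-xTB yielded the bond orders, of Wiberg's kind. The optimised structure carries an O8-C6 bond order of 0.34 at the saddle point and a C6-N2 bond order of 0.82. The two bonds to H8 carry an O8-H8 bond order of 0.48 and an H8-O3 bond order of 0.34.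

Now the proton itself. The calculation returns O8-H8 measuring 0.99 Å at the start of the path, and H8-O3 at 1.00 Å in the path's last minimum. Which lengths does H8 have at the transition state? On the side of O8 the structure has an O8-H8 distance of 1.14 Å at the saddle. The forecast of 1.25 Å for O8-H8 lay 0.11 Å too long. On the side of O3 there stands H8-O3 at 1.28 Å in the transition state. The forecast of 1.18 Å for H8-O3 lay 0.10 Å too short. Zero-point energy is left out of the electronic energies, while a hydrogen moves in this step. The drawing leaves out a hydrogen bond from the former H8 to a carbonyl oxygen (three bonds from O8), present at the end. The drawing leaves out a hydrogen bond from a hydroxyl hydrogen that stays on its atom to an oxygen (two bonds from O3), present at all three points. The path ends with the pyridine off the carbon, and a shallow adduct in between cannot be ruled out at the reference level.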